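`FC(F)/[C:3](=[CH:8]\COC[CH:5]=[CH2:4])[CH:7]=[CH2:1]`

A: Read the groups off the drawing. C3 carries a difluoromethyl group and is bonded to both C7 and C8. C8 carries a methylene, and an oxygen and a second methylene lead from there to C5. C1 and C4 are methylene ends with nothing on them but hydrogen. Here is the step: `FC(F)/[C:3](=[CH:8]\COC[CH:5]=[CH2:4])[CH:7]=[CH2:1]>>FC(F)[C:3]1=[CH:7][CH2:1][CH2:4][C@@H:5]2COC[C@@H:8]21`.

B: What is it, as drawn?

A: As drawn, from left to right, this step is an intramolecular Diels-Alder reaction.

B: Which bonds form?

A: Two bonds form, C8-C5 and C1-C4. C3-C7 rises to a double bond, while C8-C3, C7-C1 and C5-C4 each drop to a single bond. The drawn product has a six-membered carbon ring fused to a five-membered ring holding the oxygen.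

B: What would one expect from the structures alone?

A: The forecaster reasoned that neither partner was strongly activated. It reasoned that the group on C3 would give only a small electronic push. The barrier should then be set mainly by the reorganisation of the bonds, and it should come near that of an ordinary unactivated reaction of the kind.

B: And the sequence of the two new bonds?

A: The forecaster reasoned that the tether would hold C8 and C5 close together, so C8-C5 should change before C1-C4. The forecaster expected the transition state near the middle of the path, with both bonds partly formed. A single stage was expected too, with one transition state and no intermediate.

B: Now the calculation.

A: The level is B3LYP-D3(BJ)/def2-SVP in the gas phase, the energies are given in electronic energy and a barrier is counted from the minimum at the reactant end of the path, unless something else is named. Also, by bond order is meant the Wiberg bond order in the IAO basis.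

B: Where do C8-C5 and C1-C4 stand on the climb?

A: 26% into the stretch of the path in which the bonds change, the electronic energy at B3LYP-D3(BJ)/def2-SVP in the gas phase stands at 15.2 kcal/mol above the minimum at the reactant end of the path; C8-C5 is 2.47 Å long (bond order 0.11), C1-C4 is 2.60 Å long (0.12).

B: Where does the transition state lie?

A: The transition state comes at 48% of the stretch of the path in which the bonds change.

B: And the same two bonds at the next point?

A: 49% into the stretch of the path in which the bonds change, the electronic energy at B3LYP-D3(BJ)/def2-SVP in the gas phase stands at 18.6 kcal/mol above the minimum at the reactant end of the path; C8-C5 is 2.23 Å long (bond order 0.32), C1-C4 is 2.31 Å long (0.35). The blind forecast that the transition state would be central does not hold: early or late is judged here by the bond orders: on average the two forming bonds have come 32% of their way at the transition state (early under 40%, late over 60%), which makes it early; the place on the way, in per cent of the stretch, is a second measure.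

B: Do C8-C5 and C1-C4 change together or one after the other?

A: The blind forecast that C8-C5 would change before C1-C4 along the path does not hold: along the path C1-C4 and C8-C5 change together. Here, C8-C5 has made half of its change by 59% of the stretch of the path in which the bonds change, and C1-C4 has made half of its change by 58% of that stretch.

B: And the shape of the path as a whole?

A: The blind forecast that the path would run in one stage holds: along the path the bonds change in one stage.

B: And toward the product end?

A: The point at 49% of the stretch of the path in which the bonds change is not the path's end: its energy stands 56.0 kcal/mol above the minimum at the product end of the path. The step has a -37.4 kcal/mol reaction energy in electronic energy between the minima at the two ends of the path at B3LYP-D3(BJ)/def2-SVP in the gas phase.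

B: How high is the barrier?

A: The calculation gives a barrier of 23.0 kcal/mol in electronic energy above the minimum at the reactant end of the path at ωB97M-V/def2-TZVP//B3LYP-D3(BJ)/def2-SVP in the gas phase. On the path itself stands a barrier of 18.6 kcal/mol in electronic energy above the minimum at the reactant end of the path at B3LYP-D3(BJ)/def2-SVP in the gas phase. The blind forecast of 25.0 kcal/mol for the barrier in electronic energy above the minimum at the reactant end of the path at B3LYP-D3(BJ)/def2-SVP in the gas phase came out 6.4 kcal/mol too high.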